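`CC(=O)/[CH:4]=[N+:2](/C)[O-:6].CCOC(=O)C[C:8]#[CH:9]`

Notes to self on this one. First what the drawing shows. C4 carries an acetyl group and a hydrogen and is double-bonded to N2, which bears a methyl group and O6, with the positive charge on N2 and the negative one on O6. In the partner, C9 is the bare end of the triple bond and C8 carries a methylene leading to an ethyl ester. The whole step: `CC(=O)/[CH:4]=[N+:2](/C)[O-:6].CCOC(=O)C[C:8]#[CH:9]>>CCOC(=O)C[C:8]1=[CH:9][O:6][N:2](C)[C@@H:4]1C(C)=O`. Two bonds form, C4-C8 and O6-C9, so a ring of five atoms closes over C4, N2, O6, C9 and C8. C4-N2 drops to a single bond and C8-C9 drops to a double bond.

The step drawn here, read from left to right, is a 1,3-dipolar cycloaddition of a nitrone to an alkyne.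

The forecaster reasoned that the acetyl group on C4 would lower the frontier orbitals of the dipole. The forecaster judged the alkyne to be essentially unactivated with its ester held off by a methylene. It reasoned that this pairing of an electron-poor dipole and a neutral alkyne would be a mismatch of orbitals. It argued that joining C4 to the substituted carbon C8 would cost something as well. It concluded that the barrier would be raised by both points.

The forecaster reasoned that giving up the triple bond and the charge-separated dipole for two new sigma bonds would release a great deal of energy. It thought the lost conjugation of the acetyl group would hand back some of that. It expected a strongly downhill step overall.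

Now the energies. What follows is electronic energy at ωB97M-V/def2-TZVP on geometries from B3LYP-D3(BJ)/def2-SVP in the gas phase, with each barrier counted from the separated molecules, wherever nothing else is named.

The calculation puts this step at a barrier that comes to 8.4 kcal/mol in electronic energy above the separated molecules at ωB97M-V/def2-TZVP//B3LYP-D3(BJ)/def2-SVP in the gas phase. On the height of that climb, the blind forecast of 18.0 kcal/mol for the barrier in electronic energy above the separated molecules at ωB97M-V/def2-TZVP//B3LYP-D3(BJ)/def2-SVP in the gas phase came out 9.6 kcal/mol too high.

What do the other methods give for the same structures? With the saddle point and the minima on both sides kept as optimised at B3LYP-D3(BJ)/def2-SVP, the barrier in electronic energy above the separated molecules in the gas phase comes to 3.8 kcal/mol at B3LYP-D3(BJ)/def2-SVP, 3.2 kcal/mol at B3LYP-D3(BJ)/6-31G(d), 7.7 kcal/mol at M06-2X/6-311+G(d,p), 4.8 kcal/mol at M06-2X/6-31G(d) and 8.4 kcal/mol at ωB97M-V/def2-TZVP.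

Measured against the level of the geometries, from B3LYP-D3(BJ)/def2-SVP to B3LYP-D3(BJ)/6-31G(d)//B3LYP-D3(BJ)/def2-SVP the barrier, counted from the separated molecules, moves by 0.6 kcal/mol: the two values count as about the same; both barriers are in electronic energy in the gas phase. Keeping that same reference, from B3LYP-D3(BJ)/def2-SVP to M06-2X/6-31G(d)//B3LYP-D3(BJ)/def2-SVP the barrier, counted from the separated molecules, moves by 1.0 kcal/mol: the two values count as about the same; both barriers are in electronic energy in the gas phase. And for the remaining comparison, from B3LYP-D3(BJ)/def2-SVP to M06-2X/6-311+G(d,p)//B3LYP-D3(BJ)/def2-SVP the barrier, counted from the separated molecules, rises by 3.9 kcal/mol; both barriers are in electronic energy in the gas phase.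

Last, the continuum models, two for each of two solvents. Going from the gas phase to a conductor-like polarizable continuum model of toluene at B3LYP-D3(BJ)/def2-SVP, in electronic energy, raises the barrier, counted from the separated molecules, by 3.8 kcal/mol. In the same solvent, going from the gas phase to the SMD (solvation model based on density) continuum model of toluene at B3LYP-D3(BJ)/def2-SVP, in electronic energy, raises the barrier, counted from the separated molecules, by 4.1 kcal/mol. Turning to the other solvent, going from the gas phase to a conductor-like polarizable continuum model of acetonitrile at B3LYP-D3(BJ)/def2-SVP, in electronic energy, raises the barrier, counted from the separated molecules, by 6.9 kcal/mol. With its second model, going from the gas phase to the SMD (solvation model based on density) continuum model of acetonitrile at B3LYP-D3(BJ)/def2-SVP, in electronic energy, raises the barrier, counted from the separated molecules, by 7.1 kcal/mol.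

Now where the step leads. The path ends at a reaction energy of -42.8 kcal/mol in electronic energy between the minima at the two ends of the path at ωB97M-V/def2-TZVP//B3LYP-D3(BJ)/def2-SVP in the gas phase. The geometry's own level shows a reaction energy of -37.6 kcal/mol in electronic energy between the minima at the two ends of the path at B3LYP-D3(BJ)/def2-SVP in the gas phase. The step has a reaction energy of -53.1 kcal/mol in electronic energy between the separate, relaxed molecules of the two sides at ωB97M-V/def2-TZVP//B3LYP-D3(BJ)/def2-SVP in the gas phase. The blind forecast of -38.0 kcal/mol for the reaction energy in electronic energy between the separate, relaxed molecules of the two sides at ωB97M-V/def2-TZVP//B3LYP-D3(BJ)/def2-SVP in the gas phase came out 15.1 kcal/mol too high.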